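Three bonds change in `C[N:6]([Cl:4])[B-:7]1([c:2]2ccc(C#N)cc2)OCCO1>>C[N:6]([B:7]1OCCO1)[c:2]1ccc(C#N)cc1.[Cl-:4]`: C2-N6 forms, C2-B7 breaks and N6-Cl4 breaks. The step drawn here, read from left to right, is a shift of carbon from boron to nitrogen with loss of chloride. Before asking about any energy, a sceptic wants to know what stands on the reacting atoms. The reactant holds a five-membered ring of boron, two oxygens and two carbons. B7 carries the formal negative charge and also holds C2, a carbon of a benzene ring with a cyano group para to it. N6 bears a methyl group and Cl4, and the boron-nitrogen bond stands on both sides of the arrow. The product has a neutral boron, and chloride leaves as a free ion.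

That leaves open questions. Does Cl4 depart while C2 is still held by B7? Does C2 reach N6 at the same moment? Where between reactant and product does the saddle point lie?

What has to be known is the geometry of the transition state. The optimised structure has 2.16 Å for C2-N6 and 1.75 Å for C2-B7 and 2.42 Å for N6-Cl4 at the transition state, with a single imaginary frequency of 398i cm-1. Which bonds carry that motion? N6-Cl4 makes up 48% of the stretching of the three forming and breaking bonds in the imaginary mode, and C2-N6 makes up 41% of the stretching of the three forming and breaking bonds in the imaginary mode.

A length needs a reference. For the two breaking bonds the reference is N6-Cl4 measuring 1.82 Å at the reactant end of the path and C2-B7 measuring 1.64 Å. For the forming bond it is C2-N6 measuring 1.39 Å at the product end of the path.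

How far has each bond really come? Bond orders are the measure for that question, and charges are IAO charges and bond orders are Wiberg bond orders in the IAO basis, at B3LYP-D3(BJ)/ma-def2-SVP (with p functions on hydrogen). N6-Cl4 is further along than C2-N6 at the transition state, and at the transition state, C2-B7 is less advanced than N6-Cl4. In numbers, N6-Cl4 has covered 61% of the way to its product bond order at the transition state. Of the other two bonds, C2-B7 has covered 30% of the way to its product bond order, and C2-N6 has covered 24% of the way to its product bond order. And the position on the path? The three forming and breaking bonds have made 38% of their change in bond order on average, and the saddle point is early.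

Which atom takes up the charge as N6-Cl4 opens? The chlorine goes from -0.12 e on Cl4 at the reactant end of the path to -0.66 e on Cl4 at the transition state. The nitrogen goes from -0.35 e on N6 at the reactant end of the path to -0.21 e on N6 at the transition state.

Only now comes the question of height. From here on, what follows is free energy (low modes after Grimme, 1 atm) at ωB97M-V/def2-TZVP on geometries from B3LYP-D3(BJ)/ma-def2-SVP (with p functions on hydrogen) in a conductor-like polarizable continuum model of tetrahydrofuran, with each barrier counted from the reactant at its lowest located minimum, wherever nothing else is named; the geometries were optimised in that medium too. The calculation gives a 21.6 kcal/mol barrier at ωB97M-V/def2-TZVP//B3LYP-D3(BJ)/ma-def2-SVP (with p functions on hydrogen) in a conductor-like polarizable continuum model of tetrahydrofuran, in free energy (low modes after Grimme, 1 atm), above the reactant at its lowest located minimum.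

How firm is that figure? Level after level on the same structures (the saddle point and the minima on both sides, from B3LYP-D3(BJ)/ma-def2-SVP (with p functions on hydrogen)), the barrier in free energy (low modes after Grimme, 1 atm) above the reactant at its lowest located minimum in a conductor-like polarizable continuum model of tetrahydrofuran reads 11.6 kcal/mol at B3LYP-D3(BJ)/ma-def2-SVP (with p functions on hydrogen), 14.3 kcal/mol at B3LYP-D3(BJ)/def2-TZVP, 18.2 kcal/mol at PBE0-D3(BJ)/def2-TZVP, 20.1 kcal/mol at ωB97X-D/def2-TZVP and 21.6 kcal/mol at ωB97M-V/def2-TZVP.

What does the surrounding medium contribute? The barrier, counted from the reactant at its lowest located minimum, falls by 6.6 kcal/mol on the way from the gas phase into a conductor-like polarizable continuum model of tetrahydrofuran, at B3LYP-D3(BJ)/ma-def2-SVP (with p functions on hydrogen), both on the geometries optimised in a conductor-like polarizable continuum model of tetrahydrofuran, in electronic energy.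

Where does the step end? It closes with a -66.5 kcal/mol reaction energy at ωB97M-V/def2-TZVP//B3LYP-D3(BJ)/ma-def2-SVP (with p functions on hydrogen) in a conductor-like polarizable continuum model of tetrahydrofuran, in free energy (low modes after Grimme, 1 atm), between the separate, relaxed molecules of the two sides.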